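`CC[C:2]#[N+:8][CH2-:1].CC[CH:3]=[C:7](C)C>>CC[C:2]1=[N:8][CH2:1][C:7](C)(C)[C@H:3]1CC`

`CC[C:2]#[N+:8][CH2-:1].C[C:7](C)=[CH:3]C(F)F>>CC[C:2]1=[N:8][CH2:1][C:7](C)(C)[C@H:3]1C(F)F`

The two reactions drawn here belong to one class: read from left to right, each is a 1,3-dipolar cycloaddition of a nitrile ylide to an alkene.

Single change between the two: the group on C3, an ethyl in the ethyl member, a difluoromethyl in the difluoromethyl member. Both members use one dipole, the nitrile ylide: C1 is a methylene end with the formal negative charge, N8 carries the formal positive charge, and C2 bears an ethyl group of its own. The partner in each case is an alkene, with C3 and C7 joined by the double bond; C7 carries two methyl groups, C3 one hydrogen plus the changed group. Two bonds form, the same in both members: C2-C3 and C1-C7. C3-C7 drops to a single bond. As drawn, no bond breaks outright. The changed group sits directly on C3, an atom that gains a bond. Each product is a five-membered ring of four carbons and one nitrogen, a cyclic imine. Going round it: C2, N8, C1, C7, C3, with a double bond between C2 and N8. The ring keeps the ethyl on C2 and both methyls on C7; C3 ends up as a ring carbon with one hydrogen and the changed group, drawn as a stereocentre.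

No structure is optimised anew for either level: the geometries are those of B3LYP-D3(BJ)/def2-SVP; the barriers are given in electronic energy, in the gas phase; the two barriers have the same kind of zero: the separated molecules; two barriers that lie 1.0 kcal/mol or less apart count as too close to call. At M06-2X/def2-TZVP one finds a barrier of 10.8 kcal/mol for the ethyl member and of 4.9 kcal/mol for the difluoromethyl member; the difluoromethyl member's is the lower by 5.9 kcal/mol. At ωB97M-V/def2-TZVP the calculation gives 10.3 kcal/mol for the ethyl member and 4.8 kcal/mol for the difluoromethyl member; between the two lies a gap of 5.5 kcal/mol, the difluoromethyl member being the lower. The ethyl member's barrier moves by -0.5 kcal/mol from M06-2X/def2-TZVP to ωB97M-V/def2-TZVP, the difluoromethyl member's by -0.1 kcal/mol; the gap between the two, counted as the difluoromethyl member's barrier less the ethyl member's, changes from -5.9 kcal/mol to -5.5 kcal/mol, by 0.4 kcal/mol. With 102 pairs of 130 reactions of this class counted, by size, the median move is 0.3 kcal/mol for a barrier and 0.2 kcal/mol for a gap, and eight gaps of ten move by 0.4 kcal/mol or less; 80 of the pairs have a gap that is called at M06-2X/def2-TZVP: at ωB97M-V/def2-TZVP the order is kept in 77 of these, turned round in none and too close to call in 3; the count takes in this pair too. As for a further pair of this class, the gap at ωB97M-V/def2-TZVP is estimated as the gap at M06-2X/def2-TZVP, plus or minus 0.4 kcal/mol in eight cases of ten; a single barrier moves further, though by less than twice as much: 0.3 kcal/mol in the median against 0.2 kcal/mol; what is counted is what the change of level does to a pair's gap, not the error of either level. Worked on this pair: a move of 0.4 kcal/mol, within the allowance of 0.4 kcal/mol; the order of the two holds, with the difluoromethyl member the lower at M06-2X/def2-TZVP as at ωB97M-V/def2-TZVP.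

How often such an estimate holds was counted on some computed cases of the class; for further cases it may hold less often.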